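The bonds to be made and broken are read from the labelled reaction `F[C+:3]([CH:8]=[CH2:1])[C:2](c1ccccc1)=[CH2:4]>>F[C:3]1=[C:2](c2ccccc2)[CH2:4][CH2:1][CH+:8]1`. The step drawn here, read from left to right, is a 4 pi electrocyclic ring closure of a pentadienyl cation. One sigma bond has to be made, C1-C4, and none has to be broken outright. Two double bonds of the reactant are given up in its place: C1-C8 drops to a single bond, and C2-C4 drops to a single bond. The reactant is an open chain of five carbons, running C1, C8, C3, C2, C4. Each end of the chain is a methylene group: C1 carries two hydrogens and is doubly bonded to C8, and C4 carries two hydrogens and is doubly bonded to C2. Between these two double bonds stands C3, which bears the formal positive charge as drawn and also carries a fluorine atom. C8 carries one hydrogen. C2 carries the phenyl group, which lies outside the chain of reacting atoms and is drawn unchanged on both sides. The two substituents therefore stand on neighbouring carbons in the middle of the chain, and the atoms that have to meet, C1 and C4, carry hydrogens alone. The product is a ring of five carbons, closed by the new C1-C4 bond, which leaves two methylene groups side by side. The ring's one double bond joins the carbon bearing fluorine to the carbon bearing phenyl, and the formal positive charge now stands on C8, which keeps its hydrogen. Electronic energies in the gas phase, barriers from the reactant at its lowest located minimum; both levels on geometries from B3LYP-D3(BJ)/def2-SVP. This step's barrier reads 10.5 kcal/mol at B3LYP/def2-SVP and 9.7 kcal/mol at B3LYP-D3(BJ)/def2-SVP, a move by -0.8 kcal/mol. For that change the class's median is -1.3 kcal/mol over 188 steps computed alike; eight of ten lie between -2.4 kcal/mol and -0.2 kcal/mol; this step lies inside that span. A next step of this class computed alike: its barrier at B3LYP/def2-SVP plus the class's median, give or take 1.1 kcal/mol, is what to expect at B3LYP-D3(BJ)/def2-SVP: it held in eight of ten or more of these steps. On this step itself 10.5 kcal/mol with the median added gives 9.2 kcal/mol, 0.5 kcal/mol from the 9.7 kcal/mol at B3LYP-D3(BJ)/def2-SVP: within that allowance; taken as it is, the barrier at B3LYP/def2-SVP misses that at B3LYP-D3(BJ)/def2-SVP by 0.8 kcal/mol; this step is itself among the 188 steps counted.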